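`O=C[C:5]([CH:9]=[CH2:2])=[CH2:7].c1cc(C[CH:6]=[O:3])ccn1`

Look at the two molecules as drawn. In one of them, C5 carries a formyl group and holds two carbon neighbours: the methylene end C7 by a double bond and C9 by a single bond, and C9 is double-bonded to the methylene end C2. In its partner, the aldehyde carbon C6 is double-bonded to O3 and carries a methylene group that leads to a pyridine ring. The step as drawn is `O=C[C:5]([CH:9]=[CH2:2])=[CH2:7].c1cc(C[CH:6]=[O:3])ccn1>>O=C[C:5]1=[CH:9][CH2:2][C@H:6](Cc2ccncc2)[O:3][CH2:7]1`. The step drawn here, read from left to right, is a hetero-Diels-Alder reaction of a diene with a heterodienophile.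

Which bonds change? C2-C6 forms and C7-O3 forms, and the product holds a new ring of six atoms: C5, C9, C2, C6, O3 and C7. C5-C9 rises to a double bond, while C2-C9, C5-C7 and C6-O3 each drop to a single bond.

The saddle point and the minima on both sides were optimised at B3LYP-D3(BJ)/def2-SVP, and every other level here is a single point on those geometries. This saddle point is endo, and in it the reacting atoms form a ring of six atoms. How high is the barrier? And what number does each single point give for the same structure?

Unless something else is named, barriers are counted from the separated molecules and given in electronic energy, in the gas phase, at B3LYP-D3(BJ)/def2-SVP. So what is the barrier at the geometry's own level? The calculation has a barrier of 12.8 kcal/mol at B3LYP-D3(BJ)/def2-SVP in the gas phase, in electronic energy, above the separated molecules. Now take the single points in turn. The opening one carries a barrier of 24.7 kcal/mol at B3LYP/6-31G(d)//B3LYP-D3(BJ)/def2-SVP in the gas phase, in electronic energy, above the separated molecules. Next stands a barrier of 17.3 kcal/mol at B3LYP-D3(BJ)/def2-TZVP//B3LYP-D3(BJ)/def2-SVP in the gas phase, in electronic energy, above the separated molecules. Then you meet a barrier of 17.1 kcal/mol at M06-2X/6-311+G(d,p)//B3LYP-D3(BJ)/def2-SVP in the gas phase, in electronic energy, above the separated molecules. After that comes a barrier of 16.5 kcal/mol at ωB97X-D/def2-SVP//B3LYP-D3(BJ)/def2-SVP in the gas phase, in electronic energy, above the separated molecules. The list closes with a barrier of 20.6 kcal/mol at ωB97X-D/def2-TZVP//B3LYP-D3(BJ)/def2-SVP in the gas phase, in electronic energy, above the separated molecules.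

Now the product side, in the same order. The step from the two molecules to the ring carries a reaction energy of -32.7 kcal/mol at B3LYP-D3(BJ)/def2-SVP in the gas phase, in electronic energy, between the separate, relaxed molecules of the two sides. The opening single point yields a reaction energy of -26.1 kcal/mol at B3LYP/6-31G(d)//B3LYP-D3(BJ)/def2-SVP in the gas phase, in electronic energy, between the separate, relaxed molecules of the two sides. Next stands a reaction energy of -26.2 kcal/mol at B3LYP-D3(BJ)/def2-TZVP//B3LYP-D3(BJ)/def2-SVP in the gas phase, in electronic energy, between the separate, relaxed molecules of the two sides. Then you meet a reaction energy of -34.3 kcal/mol at M06-2X/6-311+G(d,p)//B3LYP-D3(BJ)/def2-SVP in the gas phase, in electronic energy, between the separate, relaxed molecules of the two sides. After that comes a reaction energy of -38.2 kcal/mol at ωB97X-D/def2-SVP//B3LYP-D3(BJ)/def2-SVP in the gas phase, in electronic energy, between the separate, relaxed molecules of the two sides. The list closes with a reaction energy of -32.3 kcal/mol at ωB97X-D/def2-TZVP//B3LYP-D3(BJ)/def2-SVP in the gas phase, in electronic energy, between the separate, relaxed molecules of the two sides.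

How far does each barrier stand from the one at the geometry's own level? Go through the levels once again. For the opening single point, from B3LYP-D3(BJ)/def2-SVP to B3LYP/6-31G(d)//B3LYP-D3(BJ)/def2-SVP the barrier, counted from the separated molecules, rises by 11.9 kcal/mol; both barriers are in electronic energy in the gas phase. For the next one, from B3LYP-D3(BJ)/def2-SVP to B3LYP-D3(BJ)/def2-TZVP//B3LYP-D3(BJ)/def2-SVP the barrier, counted from the separated molecules, rises by 4.5 kcal/mol; both barriers are in electronic energy in the gas phase. Moving on, from B3LYP-D3(BJ)/def2-SVP to M06-2X/6-311+G(d,p)//B3LYP-D3(BJ)/def2-SVP the barrier, counted from the separated molecules, rises by 4.3 kcal/mol; both barriers are in electronic energy in the gas phase. Then, from B3LYP-D3(BJ)/def2-SVP to ωB97X-D/def2-SVP//B3LYP-D3(BJ)/def2-SVP the barrier, counted from the separated molecules, rises by 3.7 kcal/mol; both barriers are in electronic energy in the gas phase. And for the closing single point, from B3LYP-D3(BJ)/def2-SVP to ωB97X-D/def2-TZVP//B3LYP-D3(BJ)/def2-SVP the barrier, counted from the separated molecules, rises by 7.8 kcal/mol; both barriers are in electronic energy in the gas phase.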